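What could the forecaster see, and what was hidden from it? It saw the drawn reactant `C=[C:9]([CH:1](N)[OH:2])[CH2:5]C`, the two drawn products `C=[C:9]=[CH:1]N` and `C[CH2:5][OH:2]`, and the list of bonds that change. It saw no length, no bond order and no energy.

The drawings themselves say this. In the reactant O2 sits on C1, which also bears the amino group, and C9 carries C1, C5 and a terminal methylene group. C5-O2 forms. C5-C9 breaks. C1-O2 breaks. In the products O2 belongs to the alcohol and C1-C9 is drawn as a double bond. The four atoms O2, C1, C9 and C5 make up the ring of the transition state.

What did the forecaster make of that? The forecaster reasoned that a four-centre shift of oxygen should be electronically unfavourable and that the barrier should reflect this. It reasoned that the amino group on C1 would stabilise positive charge building there as C1-O2 stretches, and that this should temper the barrier. The forecaster thought that the loss of C5 from C9 would be helped by the new double bond to C1. The forecaster judged the overall energy change to be small, so it expected a central transition state with both breaking bonds stretched. It expected C5-C9 to be stretched somewhat further than C1-O2, with the oxygen within reach of both carbons.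

Which distances does the saddle point have? The calculation gives lengths of 2.04 Å for C5-O2 and 2.17 Å for C5-C9 and 2.16 Å for C1-O2 at the transition state.

Distances alone do not say how much bonding is left, and a definition is needed at this point: by bond order is meant the Wiberg bond order in the IAO basis, by charge the IAO charge, at B3LYP-D3(BJ)/def2-SVP on the data set's geometries. With that definition the calculation gives a bond order of 0.45 for C5-O2 at the transition state and a bond order of 1.35 for C1-C9. On the two breaking bonds: the bond order of C5-C9 at the transition state, 0.43, is larger than that of C1-O2, 0.27. How far has each of the three come? The shares are these: C5-O2 has made 46% of its change in bond order at the transition state, C5-C9 has made 58% of its change in bond order, and C1-O2 has made 71% of its change in bond order. On the two bonds to oxygen: at the transition state, C1-O2 is further along than C5-O2. As an overall measure, on average the three forming and breaking bonds stand at 58% of their change in bond order at the transition state, and the calculation gives a synchronicity of 0.89 at the transition state. Where does the charge sit? The calculation puts -0.72 e on O2 at the transition state and 0.10 e on C1.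

Before any energy, the convention has to be known: the level is B3LYP-D3/TZVP in the gas phase and the energies are given in electronic energy, unless something else is named; a barrier is counted from the reactant as the data set optimised it on its own. The RGD1 data set reports no path followed from this saddle point at a DFT level; it assigned the saddle point to this reaction with a trained classifier; the energies, at B3LYP-D3/TZVP, are the set's own, and the bond orders and charges are ours, at B3LYP-D3(BJ)/def2-SVP on the set's geometries.

How high is the climb? The calculation gives a barrier in electronic energy at B3LYP-D3/TZVP in the gas phase (above the reactant as the data set optimised it on its own) that comes to 110.4 kcal/mol. What separates the two sides? The calculation gives a reaction energy in electronic energy at B3LYP-D3/TZVP in the gas phase (between the molecules of the two sides, each as the data set optimised it on its own) that comes to 35.2 kcal/mol. At this level and counted this way, the overall energy change is larger than the small one the forecaster expected. And the way back? There the calculation gives a reverse barrier in electronic energy at B3LYP-D3/TZVP in the gas phase (above the separate products, each as the data set optimised it on its own) that comes to 75.2 kcal/mol.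

Now the verdicts, item by item. On the carbon-carbon distance: the blind forecast of 2.20 Å for C5-C9 at the transition state came out 0.03 Å too long, which counts as a hit. On the carbon-oxygen distance: the forecast of 2.05 Å for C1-O2 came out 0.11 Å too short, which counts as a hit. On the position of the saddle point: the blind forecast that the transition state would be central holds: the saddle point is central. On the barrier: the blind forecast of 55.0 kcal/mol for the barrier in electronic energy at B3LYP-D3/TZVP in the gas phase (above the reactant as the data set optimised it on its own) came out 55.4 kcal/mol too low.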